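Start with the groups on the reacting atoms, and read them off this drawing: `[CH:7]#[N+:9][CH2-:8].C[C:1]#[C:5]c1ccccn1>>C[C:1]1=[C:5](c2ccccn2)[CH2:8][N:9]=[CH:7]1`. The step drawn here, read from left to right, is a 1,3-dipolar cycloaddition of a nitrile ylide to an alkyne. What do you see on the ylide? C7 is a terminal carbon with one hydrogen, triple-bonded to N9, and N9 carries the formal positive charge. On the other side of N9 stands C8, a methylene end with the formal negative charge. And on the alkyne? C1 carries a methyl group, and C5 carries a pyridine ring, joined through the ring carbon next to the ring nitrogen. Which bonds have to form? Two: C7-C1 forms, and C8-C5 forms. Each end carbon of the ylide takes one carbon of the alkyne. What becomes of the triple bond of the alkyne? C1-C5 is a double bond in the product. The new ring has five atoms, C1, C5, C8, N9 and C7, with a double bond between N9 and C7. C1 now bears the methyl group and C7, and C5 bears the pyridine ring and C8. In this class two molecules meet at the saddle point; level, geometries and harmonic frequencies: B3LYP-D3(BJ)/def2-SVP, gas phase; both barriers count from the separated molecules. Vibrations keep half a quantum each even at absolute zero: the zero-point energy; its change on the way to the saddle point goes into the barrier. This step's barrier is 5.5 kcal/mol in electronic energy and 6.8 kcal/mol with zero-point energy: a correction of +1.3 kcal/mol. 167 steps counted for the class: a median correction of +0.9 kcal/mol, four in five between +0.5 kcal/mol and +1.2 kcal/mol; this step's correction lies over that range. A margin of 0.4 kcal/mol around the electronic barrier plus 0.9 kcal/mol took in at least four in five of these steps: keep it for a further step. The rule's answer for this step is 6.4 kcal/mol, the calculated barrier 6.8 kcal/mol; they part by 0.4 kcal/mol: inside the margin; the margin is the greater distance from the median to an end of the range, so a step past the end nearer the median may still fall inside it.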